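Notes on one step, structures up front: `O=C1c2c([C@@](OCC(F)(F)F)([O-:4])[NH2+:9]CCC)c(c(C)c(c2CO1)OCC=C(C)C)OC.c1cc[c:10]([nH:8]c1)=[O:6]>>[NH:9]([C@](OCC(F)(F)F)([OH:4])c1c(OC)c(c(OCC=C(C)C)c2c1C(=O)OC2)C)CCC.[OH:6][c:10]1cccc[n:8]1`.

The forecaster's first thought on seeing the structures was that the pyridone would work as a two-ended shuttle. Its ring nitrogen N8 would hand H8 to O4, while its carbonyl oxygen O6 would take H9 from N9. The change drawn is a proton relay by way of 2-pyridone that turns a zwitterionic tetrahedral adduct into the neutral form.

Reading the drawing: N9 bears a formal positive charge and O4 a formal negative one, and both are attached to the same tetrahedral carbon. O4-H8 and H9-O6 form; N9-H9 and N8-H8 break. In the products neither side carries a formal charge.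

Now the forecast, item by item. In the gas phase those separated charges should put the reactant side very high in energy. The forecaster expected the trifluoroethoxy group and the aryl ring to draw some density from O4. The forecaster thought the pyridone bridge would ease the charge separation only modestly. Removing both charges should make the step strongly downhill, so the transition state should be early. From that the forecaster inferred its figure for the barrier.

For the two protons the forecaster pictured one saddle point with unequal progress. The forecaster reasoned that the alkoxide oxygen O4 was the strongest base present. It judged the pyridone nitrogen-hydrogen bond fairly acidic, so H8 should be the more advanced proton. The forecaster assumed that O6 was a weak base until it gained pyridonate character, so H9 should be the less advanced one. H9 should sit nearer N9 than O6. A short, strong contact and the negative charge developing on O6 should pull H9 inward even so.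

Energies next. Barriers count from the minimum at the start of the path, in gas-phase electronic energy; at the reactant end the molecules form a single complex. The source of both energies and geometries is OrbMol v2, a neural network potential.

The step has a barrier of 4.0 kcal/mol. The blind forecast of 3.0 kcal/mol for the barrier came out 1.0 kcal/mol too low. Next comes a reaction energy that comes to -3.0 kcal/mol between the two end minima, the products staying together as one complex. At this level, and between those minima, the step is less downhill than the forecaster expected. Only one starting conformer and arrangement of the partners was followed.

On to the geometry, starting with the proton H8. The reactant side has N8-H8 at 1.05 Å at the reactant end of the path, and the saddle point has an N8-H8 length of 1.36 Å at the saddle point. The guess of 1.30 Å for N8-H8 proved 0.06 Å too short. On the receiving oxygen, the saddle point shows O4-H8 of length 1.14 Å at the transition state, and the product side has O4-H8 at 0.99 Å in the path's last minimum.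

Bond orders give a second view of the same picture. The Wiberg bond orders are those of GFN2-xTB. The saddle point carries a bond order of 0.35 for N8-H8 in the transition state and a bond order of 0.52 for O4-H8. On the pyridone ring, the link between O6 and C10 shows a bond order of 1.37 for O6-C10. For the pair around H9, the same structure has a bond order of 0.69 for N9-H9 and a bond order of 0.20 for H9-O6.

Back to distances, now for H9. The reactant side has N9-H9 measuring 1.05 Å at the reactant end of the path. Of the two breaking bonds, N9-H9 in the transition structure, 1.10 Å, is shorter than N8-H8, 1.36 Å. On the oxygen of the pyridone, the product side has H9-O6 measuring 1.00 Å at the end of the path. The saddle point has H9-O6 at 1.48 Å in the transition state. The forecast of 1.40 Å for H9-O6 proved 0.08 Å too short. The potential was fitted to ωB97M-V/def2-TZVPD. To match DFT on similar steps, the energy of the saddle point was lowered by three tenths of a kcal/mol. The electronic energies contain no zero-point energy, and a hydrogen moves in this step. The drawing leaves out a hydrogen bond from a hydrogen on nitrogen of the substrate to a carbonyl oxygen of the substrate, present at all three points.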